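`C[C:3](C)=[CH:9]O.N[CH:5]=[O:4]`

The bonds change within a ring of four atoms, C3, C9, O4 and C5. The two carbons C3 and C9 come from the enol `C[C:3](C)=[CH:9]O`, where they are joined by a double bond; C3 bears two methyl groups and C9 bears a hydroxyl group and a hydrogen. The other two ring atoms, C5 and O4, are the carbonyl carbon and oxygen of `N[CH:5]=[O:4]`, and C5 also bears an amino group and a hydrogen. In the product `C[C:3]1(C)[C@@H:5](N)[O:4][C@@H:9]1O` these four atoms make up an oxetane ring. Two new bonds are needed for that: C3-C5 forms between the two carbons, and C9-O4 forms between the hydroxyl-bearing carbon and the carbonyl oxygen. Between the drawn structures C3-C9 drops to a single bond, and C5-O4 drops to a single bond as well. No atom leaves, and the product side is one molecule.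

The drawn structures leave several things open. How close have the two pairs of atoms come at the saddle point? Which of the two new bonds has changed further there? How much double-bond character is left in the two bonds of the partners? How high is the barrier, and how do the two sides compare in energy?

The energies are electronic energies at B3LYP-D3/TZVP in the gas phase, each side as the set optimised it, each molecule on its own: the energies and the saddle point come from the RGD1 data set, which assigned the saddle point to this reaction with a trained classifier and reports no path followed from it at a DFT level. Ours are the bond orders (Wiberg, IAO basis) and the IAO charges, at B3LYP-D3(BJ)/def2-SVP on the set's geometries.

The optimised saddle point has 1.88 Å for C3-C5 and 2.08 Å for C9-O4 at the transition state. The two contacts differ in bond order too: the bond order of C3-C5 at the transition state, 0.52, is larger than that of C9-O4, 0.30. On the share of its change that each bond has made: C3-C5 stands at 56% of its change in bond order at the transition state, and C9-O4 stands at 32% of its change in bond order. In terms of these shares, C3-C5 is further along than C9-O4 at the transition state. For the pair as a whole, the two forming bonds have made 44% of their change in bond order on average at the transition state, and on the position of the saddle point between the two sides, the transition state is central. The other two bonds of the ring are described by a bond order of 1.16 for C3-C9 at the transition state and a bond order of 1.19 for C5-O4.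

With the geometry of the four-membered arrangement described, the energies can be asked for. The climb to this saddle point comes out as a 50.2 kcal/mol barrier above the separate reactants. For the two sides set against each other, the calculation finds a reaction energy of 6.0 kcal/mol. For the back reaction, in which the ring opens again to the enol and the amide, there is a reverse barrier of 44.2 kcal/mol above the product.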